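Look at what sits on the reacting atoms. The first partner is the diene `C[C:8]1=[CH:1][CH:5]=[CH:9]C1`: a five-membered ring with a methyl group on C8, a single hydrogen on C9, and a ring methylene joining those two ends. The second is butanal, `CCC[CH:6]=[O:4]`, with a propyl chain on C6 and O4 at the other end of its double bond.

What can these two do? C6 and O4 must add across the diene ends C8 and C9, and you can join them in two ways. On the meta paths C9-C6 forms and C8-O4 forms, as in `C[C:8]1=[CH:1][CH:5]=[CH:9]C1.CCC[CH:6]=[O:4]>>CCC[C@H:6]1[C@H:9]2C[C@:8](C)([CH:1]=[CH:5]2)[O:4]1`. On the ortho paths C8-C6 forms and C9-O4 forms, as in `C[C:8]1=[CH:1][CH:5]=[CH:9]C1.CCC[CH:6]=[O:4]>>CCC[C@H:6]1[C@:8]2(C)C[C@@H:9]([CH:5]=[CH:1]2)[O:4]1`. In every case C6-O4, C1-C8 and C5-C9 drop to single bonds and C1-C5 rises to a double bond. Each pairing comes in two shapes, endo and exo, named by the propyl chain. You now have four paths: exo meta, endo ortho, exo ortho and endo meta. In all four the reacting atoms form a ring of six atoms at the transition state.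

What should you expect from the structures alone? The forecaster reasoned that the methyl on C8 would push electron density through the diene and enlarge the orbital lobe at C9. It reasoned that the empty orbital of butanal would be concentrated on C6. The forecaster argued that the best overlap would pair C9 with C6 and leave O4 to bond to C8. The forecaster thought that pairing C6 with C8 would bring two substituted centres together. The forecaster expected that both meta paths would lie below both ortho paths. It judged that the compact five-membered diene would favour the endo arrangement. The forecaster expected that the endo path of each pair would lie below its exo partner.

Unless something else is named, an energy here is an electronic energy at ωB97M-V/def2-TZVP on geometries from B3LYP-D3(BJ)/def2-SVP in the gas phase and a barrier is counted from the separated molecules. The blind forecast that the barriers would rise in the order the endo meta path, the exo meta path, the endo ortho path and the exo ortho path holds: in rising order of the barrier in electronic energy above the separated molecules at ωB97M-V/def2-TZVP//B3LYP-D3(BJ)/def2-SVP in the gas phase: the endo meta path, 18.2 kcal/mol; the exo meta path, 19.4 kcal/mol; the endo ortho path, 21.2 kcal/mol; the exo ortho path, 23.5 kcal/mol.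

How do the two meta paths stand to each other? The barrier in electronic energy above the separated molecules at ωB97M-V/def2-TZVP//B3LYP-D3(BJ)/def2-SVP in the gas phase of the endo meta path lies 1.2 kcal/mol below that of the exo meta path. Put as a verdict on that pair, the endo meta path is favoured over the exo meta path, of the paths computed. Crossing to the other side of the fork, the barrier in electronic energy above the separated molecules at ωB97M-V/def2-TZVP//B3LYP-D3(BJ)/def2-SVP in the gas phase of the endo meta path lies 3.0 kcal/mol below that of the endo ortho path. Over all four, the calculation has a range of 5.3 kcal/mol between the lowest and the highest value of the barrier in electronic energy above the separated molecules at ωB97M-V/def2-TZVP//B3LYP-D3(BJ)/def2-SVP in the gas phase in the series.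

What do the transition states look like? Bond orders are Wiberg bond orders in the IAO basis and charges are IAO charges, at B3LYP-D3(BJ)/def2-SVP. The transition state is central in all four paths. Start with the meta pair: on average the two forming bonds stand at 43% of their change in bond order at the transition state of the exo meta path, and on average the two forming bonds stand at 44% of their change in bond order at the transition state of the endo meta path. Within that pair, C9-C6 is further along than C8-O4 at the transition state of the exo meta path, and at the transition state of the endo meta path, C8-O4 is less advanced than C9-C6. Now the ortho pair: on average the two forming bonds stand at 46% of their change in bond order at the transition state of the endo ortho path, and on average the two forming bonds stand at 46% of their change in bond order at the transition state of the exo ortho path. How evenly do the two new bonds grow on each path? In rising order of the synchronicity at the transition state: the exo meta path, 0.74, and the endo meta path, 0.76, about the same; the endo ortho path, 0.86, and the exo ortho path, 0.88, about the same.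

Turn next to the diene ends. There you find C9 with a charge of -0.14 e at the transition state of the exo meta path and C8 with a charge of 0.16 e. Set beside them you have C8 with a charge of 0.01 e at the transition state of the endo ortho path and C9 with a charge of 0.01 e.

Now the products. In rising order of the reaction energy in electronic energy between the separate, relaxed molecules of the two sides at ωB97M-V/def2-TZVP//B3LYP-D3(BJ)/def2-SVP in the gas phase: the endo meta path, -13.0 kcal/mol, and the exo meta path, -13.0 kcal/mol, about the same; the endo ortho path, -10.8 kcal/mol, and the exo ortho path, -10.4 kcal/mol, about the same. Does the reaction energy go along with the barrier here? Among the four paths, in every pair that differs in both, the lower barrier in electronic energy above the separated molecules at ωB97M-V/def2-TZVP//B3LYP-D3(BJ)/def2-SVP in the gas phase goes with the lower reaction energy between the separate, relaxed molecules of the two sides; in two further pairs the barrier differs though the reaction energy does not.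

Next, the charge on O4. In rising order of the charge on O4 at the transition state: the exo meta path, -0.51 e, and the endo meta path, -0.50 e, about the same; the endo ortho path, -0.47 e, and the exo ortho path, -0.47 e, about the same. Does that charge go along with the barrier? Among the four paths, in every pair that differs in both, the lower barrier in electronic energy above the separated molecules at ωB97M-V/def2-TZVP//B3LYP-D3(BJ)/def2-SVP in the gas phase goes with the more negative charge on O4 at the transition state; in two further pairs the barrier differs though that charge does not.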